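On seeing `[N-:2]=[N+:6]=[O:8].COC(OC)[CH:1]=[CH2:7]>>COC(OC)[C@@H:1]1[N:2]=[N:6][O:8][CH2:7]1`, the forecaster's first thought was that the two ends of the triatomic molecule would differ sharply in character. As drawn, N2 carries the formal negative charge. The forecaster reasoned that this terminal nitrogen would be the softer and more nucleophilic end, but was probably mistaken about the nucleophilic end, which in nitrous oxide is usually taken to be the oxygen. The forecaster argued that O8 would be a hard end, held to N6 by a strong, short bond and reluctant to bond to carbon. It expected N2-C1 to be well along at the transition state and O8-C7 to stay noticeably longer. The forecaster thought that the triatomic molecule would be a poor partner because it would be very stable. It reasoned that its frontier orbitals would lie far from those of an ordinary alkene. The forecaster assumed that the acetal group on C1 would do little to activate the double bond. Bending the linear molecule and pyramidalizing the alkene carbons should have to be paid for before the new bonds would give anything back. The forecaster inferred from these costs what the barrier above the prereaction complex should be. The forecaster judged that a reaction only moderately exothermic should have its transition state roughly midway along the path.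

As drawn, from left to right, this step is a 1,3-dipolar cycloaddition of nitrous oxide to an alkene. Partner A is `[N-:2]=[N+:6]=[O:8]`, which bears N2, N6 and O8, and partner B is `[CH2:7]=[CH:1]C(OC)OC`, which bears C1 and C7. The product as drawn is a five-membered ring of N2, N6, O8, C7 and C1, and the acetal carbon stays attached to C1. Two bonds form, O8-C7 and N2-C1. In the drawing, C7-C1 drops to a single bond and O8-N6 drops to a single bond.

The geometry of the saddle point is the place to begin. The optimised structure has an N2-C1 distance of 2.02 Å at the transition state. The forecast of 2.15 Å for N2-C1 was 0.13 Å too long, which counts as a hit. The other new bond appears in that structure as an O8-C7 distance of 2.06 Å. The forecast of 2.35 Å for O8-C7 was 0.29 Å too long. For comparison, the ring at the end of the path has an N2-C1 distance of 1.48 Å at the product end of the path and an O8-C7 distance of 1.44 Å.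

Distances alone leave the electronic picture open, and charges are IAO charges and bond orders are Wiberg bond orders in the IAO basis, at B3LYP-D3(BJ)/def2-SVP. The two new bonds appear as N2-C1 with a bond order of 0.43 at the transition state and O8-C7 with a bond order of 0.35. The bonds of the starting framework stand as O8-N6 with a bond order of 1.40, C7-C1 with a bond order of 1.49 and N2-N6 with a bond order of 2.09. The terminal alkene carbon shows -0.28 e on C7 at the reactant end of the path and -0.21 e on C7 at the transition state. How far have the new bonds come? N2-C1 has made 44% of its change in bond order, and O8-C7 has made 38% of its change in bond order. The two forming bonds have made 41% of their change in bond order on average, and the calculation adds a synchronicity of 0.92 at the transition state. Along the path the bonds change in one stage. As to the place of the saddle point on the path, the blind forecast that the transition state would be central holds: this is a central transition state.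

The energies remain, and the level is ωB97M-V/def2-TZVP//B3LYP-D3(BJ)/def2-SVP in the gas phase, the energies are given in electronic energy and a barrier is counted from the complex of the two partners, unless something else is named. For the ring closure as a whole the calculation gives a -8.5 kcal/mol reaction energy at ωB97M-V/def2-TZVP//B3LYP-D3(BJ)/def2-SVP in the gas phase, in electronic energy, between the minima at the two ends of the path. On the frontier orbitals, the gap from the HOMO of partner A to the LUMO of partner B at B3LYP-D3(BJ)/def2-SVP, 9.4 eV, is larger than the gap from the HOMO of partner B to the LUMO of partner A at B3LYP-D3(BJ)/def2-SVP, 6.8 eV. Bending the two molecules into their saddle-point shapes has a price: the electronic distortion energy of partner A at B3LYP-D3(BJ)/def2-SVP in the gas phase, 34.0 kcal/mol, is larger than that of partner B, 8.5 kcal/mol. Against that cost stands an electronic interaction energy of -20.1 kcal/mol between the two distorted partners at the transition state at B3LYP-D3(BJ)/def2-SVP in the gas phase. The 34.0 kcal/mol of electronic energy to distort partner A, the 8.5 kcal/mol of electronic energy to distort partner B and the electronic interaction energy of -20.1 kcal/mol between them add up to the barrier of 22.4 kcal/mol in electronic energy above the separated molecules at B3LYP-D3(BJ)/def2-SVP in the gas phase. The climb of the step itself comes out as a 31.3 kcal/mol barrier at ωB97M-V/def2-TZVP//B3LYP-D3(BJ)/def2-SVP in the gas phase, in electronic energy, above the complex of the two partners. The blind forecast of 31.0 kcal/mol for the barrier in electronic energy above the complex of the two partners at ωB97M-V/def2-TZVP//B3LYP-D3(BJ)/def2-SVP in the gas phase was 0.3 kcal/mol too low, which counts as a hit.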